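I begin with what the forecaster could see. It had the structures, the bonds that change, the level and the medium. It had no energy, no length and no charge from the calculation. So I start where it started, with the drawing.

The step as drawn: `Cl[C:7]1=[CH:3]C[CH:1]=[CH:6]1.C/[N:8]=[CH:4]/c1cccc(C#N)c1>>C[N:8]1[C@@H:1]2C[C@@H:3]([C:7](Cl)=[CH:6]2)[C@@H:4]1c1cccc(C#N)c1`.

As drawn, from left to right, this step is a hetero-Diels-Alder reaction of a diene with a heterodienophile.

Partner A is `Cl[C:7]1=[CH:3]C[CH:1]=[CH:6]1`, which bears C1, C3, C6 and C7, and partner B is `C/[N:8]=[CH:4]/c1cccc(C#N)c1`, which bears C4 and N8.

I read the structures before anything else. Partner A is a five-membered ring. Chlorine sits on C7, and a methylene group links C1 and C3. Partner B has a methyl group on N8 and, on C4, a benzene ring with a cyano group in the meta position. Two bonds form: C3-C4 and C1-N8. C7-C6 rises to a double bond. C3-C7 and C6-C1 each drop to a single bond, and C4-N8 drops to a single bond. That much is certain from the drawing alone.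

Now the forecaster's reasoning, step by step. The forecaster reasoned that partner B would be a poor heterodienophile in its neutral form. It reasoned that the methyl group on N8 would do nothing for electrophilicity. It thought the meta cyano group would act on C4 only weakly. It expected partner A, locked in its ring, to react readily. Chlorine on C7 should only mildly perturb the diene. The forecaster judged that the barrier should stand above that of a cyclopentadiene meeting an activated alkene.

Then the lengths. The forecaster reasoned that the polar double bond of partner B would make the two new bonds unequal. It pictured C4 as the electrophilic end and C3 as the better nucleophile. It expected C3-C4 to be the shorter forming bond, and it expected C1-N8 to trail. Last, the look of the saddle point. The forecaster assumed that the reaction would be only mildly exothermic. It concluded that the transition state should be central.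

Now I turn to the calculation. Energies are given in electronic energy at B3LYP-D3(BJ)/def2-TZVP//B3LYP-D3(BJ)/def2-SVP in the gas phase and a barrier is counted from the separated molecules, unless something else is named. I want a real saddle point before I trust any height. The optimised structure has a single imaginary frequency of 496i cm-1. Along the path the bonds change in one stage.

How high is the climb? In the calculation, one set of structures, the saddle point and the minima on both sides as optimised at B3LYP-D3(BJ)/def2-SVP, gives a barrier in electronic energy above the separated molecules in the gas phase of 16.7 kcal/mol at B3LYP-D3(BJ)/def2-SVP, 28.7 kcal/mol at B3LYP/6-31G(d), 17.3 kcal/mol at PBE0-D3(BJ)/def2-TZVP, 19.8 kcal/mol at ωB97X-D/def2-SVP and 21.5 kcal/mol at B3LYP-D3(BJ)/def2-TZVP. The blind forecast of 27.0 kcal/mol for the barrier in electronic energy above the separated molecules at B3LYP-D3(BJ)/def2-TZVP//B3LYP-D3(BJ)/def2-SVP in the gas phase proved 5.5 kcal/mol too high.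

I commit to that height and go on to the whole step. Between the two sides stands a reaction energy that comes to -8.8 kcal/mol in electronic energy between the separate, relaxed molecules of the two sides at B3LYP-D3(BJ)/def2-TZVP//B3LYP-D3(BJ)/def2-SVP in the gas phase.

Which frontier pairing lies closer? The gap from the HOMO of partner B to the LUMO of partner A at B3LYP-D3(BJ)/def2-SVP, 6.3 eV, is larger than the gap from the HOMO of partner A to the LUMO of partner B at B3LYP-D3(BJ)/def2-SVP, 4.2 eV. I follow the charge next. By bond order is meant the Wiberg bond order in the IAO basis, by charge the IAO charge, at B3LYP-D3(BJ)/def2-SVP. Partner A has given up 0.13 e of charge at the transition state, and partner B has taken up 0.13 e of charge at the transition state.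

Now the geometry, one bond at a time. The saddle point has C3-C4 measuring 2.18 Å at the transition state. The forecast of 2.15 Å for C3-C4 proved 0.03 Å too short, which counts as a hit.

I move to the nitrogen end. The same structure has C1-N8 measuring 2.01 Å. The forecast of 2.45 Å for C1-N8 proved 0.44 Å too long. The guess that C3-C4 would be the shorter forming bond, with C1-N8 trailing, did not hold.

I check the motion itself. C3-C4 makes up 40% of the stretching of the two forming bonds in the imaginary mode, and C1-N8 makes up 60% of the stretching of the two forming bonds in the imaginary mode.

What remains is the look of the saddle point, and for that I need bond orders. The two new bonds show a bond order of 0.40 for C3-C4 at the transition state and a bond order of 0.46 for C1-N8. Around the diene I read a bond order of 1.42 for C7-C6, a bond order of 1.36 for C3-C7 and a bond order of 1.34 for C6-C1. Partner B shows a bond order of 1.41 for C4-N8.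

I put these on a scale. C3-C4 has covered 42% of the way to its product bond order. C1-N8 has covered 48% of the way to its product bond order. On average the two forming bonds stand at 45% of their change in bond order. The saddle point also carries a synchronicity of 0.94 at the transition state.

The blind forecast that the transition state would be central holds: this is a central transition state. On the same geometries the more reliable ωB97M-V/def2-TZVP gives this step a barrier of 21.7 kcal/mol and a reaction energy of -18.4 kcal/mol.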